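`O=[C:1]=[C:7](Cl)Cl.CC(C)OC[C:4]#[CH:2]`

We have two bonds to make, C7-C2 and C1-C4, and we write them into the whole reaction on the board: `O=[C:1]=[C:7](Cl)Cl.CC(C)OC[C:4]#[CH:2]>>CC(C)OC[C:4]1=[CH:2][C:7](Cl)(Cl)[C:1]1=O`. Nothing is drawn as breaking outright. On the left, C1 carries the oxygen and is double-bonded to C7, which carries both chlorines. C4 and C2 share the triple bond; C2 is the terminal carbon, and C4 bears the methylene of the isopropyl ether chain. On the right, C7-C1 drops to a single bond, and C4-C2 is now a double bond. The carbons C1, C7, C2 and C4 make up a four-membered ring, with the oxygen still on C1 and both chlorines still on C7. As drawn, from left to right, this step is a [2+2] cycloaddition of a ketene with an alkyne to a cyclobutenone.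

We take the saddle point and the minima on both sides as optimised at B3LYP-D3(BJ)/def2-SVP, and every other level we look at is a single point on those structures. How high is the barrier at the geometry's own level? What does each of the other levels give for this same saddle point? And what becomes of the reaction energy? The level is B3LYP-D3(BJ)/def2-SVP in the gas phase, the energies are given in electronic energy and a barrier is counted from the separated molecules, unless something else is named.

At the geometry's own level, the calculation gives a barrier that comes to 10.9 kcal/mol in electronic energy above the separated molecules at B3LYP-D3(BJ)/def2-SVP in the gas phase. Changing the basis set, we write down a barrier that comes to 9.0 kcal/mol in electronic energy above the separated molecules at B3LYP-D3(BJ)/6-31G(d)//B3LYP-D3(BJ)/def2-SVP in the gas phase. Keeping that basis set and changing the functional, we have a barrier that comes to 13.9 kcal/mol in electronic energy above the separated molecules at M06-2X/6-31G(d)//B3LYP-D3(BJ)/def2-SVP in the gas phase. Changing the basis set once again, we arrive at a barrier that comes to 17.7 kcal/mol in electronic energy above the separated molecules at M06-2X/def2-TZVP//B3LYP-D3(BJ)/def2-SVP in the gas phase.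

Now the product side, `CC(C)OCC1=CC(Cl)(Cl)C1=O` against the two starting molecules, through the same levels in the same order. We begin with a reaction energy that comes to -58.7 kcal/mol in electronic energy between the separate, relaxed molecules of the two sides at B3LYP-D3(BJ)/def2-SVP in the gas phase. Next on the board goes a reaction energy that comes to -61.5 kcal/mol in electronic energy between the separate, relaxed molecules of the two sides at B3LYP-D3(BJ)/6-31G(d)//B3LYP-D3(BJ)/def2-SVP in the gas phase. Then comes a reaction energy that comes to -60.7 kcal/mol in electronic energy between the separate, relaxed molecules of the two sides at M06-2X/6-31G(d)//B3LYP-D3(BJ)/def2-SVP in the gas phase. The last entry in this column is a reaction energy that comes to -53.0 kcal/mol in electronic energy between the separate, relaxed molecules of the two sides at M06-2X/def2-TZVP//B3LYP-D3(BJ)/def2-SVP in the gas phase.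

Back to the barrier, and we hold each single point against the geometry's own level, in the same order. Set against B3LYP-D3(BJ)/def2-SVP, B3LYP-D3(BJ)/6-31G(d)//B3LYP-D3(BJ)/def2-SVP lowers the barrier, counted from the separated molecules, by 1.9 kcal/mol; both barriers are in electronic energy in the gas phase. Going on to the next level, set against B3LYP-D3(BJ)/def2-SVP, M06-2X/6-31G(d)//B3LYP-D3(BJ)/def2-SVP raises the barrier, counted from the separated molecules, by 3.0 kcal/mol; both barriers are in electronic energy in the gas phase. And for the last of the three, set against B3LYP-D3(BJ)/def2-SVP, M06-2X/def2-TZVP//B3LYP-D3(BJ)/def2-SVP raises the barrier, counted from the separated molecules, by 6.8 kcal/mol; both barriers are in electronic energy in the gas phase.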